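`[c:5]12c(c(C)[n:9][n:6]2-[c:7]2[c:4](ccc[cH:8]2)[Cl:3])c(nc(N)[n:1]1)-c1c(C)nn(-c2ccccc2)c1Cl`

Beside the bond N6-C7 stand a substituted benzene ring and a fused pair of rings, both parts of `[c:5]12c(c(C)[n:9][n:6]2-[c:7]2[c:4](ccc[cH:8]2)[Cl:3])c(nc(N)[n:1]1)-c1c(C)nn(-c2ccccc2)c1Cl`. Around N6-C7, C4 bears a chlorine, C8 bears a hydrogen, C5 belongs to a fused ring and N9 is bare. Behind both energies and geometries stands OrbMol v2 (a neural network potential). The fused pair joins a pyrazole to a pyrimidine, and the pyrazole ring holds N6 and N9 as bonded neighbours. A methyl group sits on the carbon bonded to N9, and N1, a pyrimidine nitrogen, is bonded to C5. The carbon bonded to N1 on its other side carries an amino group. Across the pyrimidine ring, a second pyrazole hangs from a ring carbon and bears a methyl group, a chlorine and a phenyl group; this whole unit lies away from N6-C7 and stays outside the turning motion. No bond forms or breaks: this is a biaryl-type turn through the plane. Going through the plane brings C5 past C8 and N9 past C4.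

The drawing leaves several questions open. How far apart do the ring planes stand at the minima, and do they truly meet at the top? Which contacts tighten on each edge of the passing ring? Does the molecule relieve those contacts by bending at C7 or by stretching N6-C7? What does the passage cost, and does the finish lie level with the outset?

The shape answers first. The angle between the two ring planes is about 60° at the outset, 1° at the top and about 65° at the finish. The dihedral angle C5-N6-C7-C4 is 179° at the top. The potential imitates ωB97M-V with def2-TZVPD. Each edge of the benzene ring then has its own contact. On the edge where C5 faces C8, the closest contact at the top is N1···H8 at 2.11 Å. Where N9 passes C4, N9···Cl3 closes to 2.85 Å at the top. The remaining geometry concerns the atoms at the turning bond. The angle N6-C7-C8 reads 118° at the top, against 119° at the outset and 119° at the finish. N6-C7 is 1.41 Å at the outset, 1.42 Å at the top and 1.41 Å at the finish.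

The energies come next, and the passage is counted on one stated footing. Gas-phase electronic energy is meant, measured from the first minimum, except where stated. The passage requires a 6.1 kcal/mol barrier in electronic energy and a barrier of 6.9 kcal/mol in free energy at 298 K, low modes after Grimme. The barrier is that of a single initial conformer. End minus start comes to 0.1 kcal/mol in electronic energy, and the two count as level. In free energy at 298 K, the end minus the start is -0.1 kcal/mol. The passage with C5 facing C4 was not computed.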